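`[Au+:1]<-1(<-[C:4](#[C:2]1C)c1c([NH2:5])ccc(c1)S(=O)(=O)N1CC(NC(C1)=O)=O)<-[C:3]1N(c2c(cc(C)cc2C)C)CCN1c1c(cc(C)cc1C)C>>[Au:1]([C:4]1=[C:2](C)[NH2+:5]c2ccc(cc12)S(N1CC(NC(C1)=O)=O)(=O)=O)<-[C:3]1N(c2c(cc(C)cc2C)C)CCN1c1c(C)cc(cc1C)C`

At the far end of the structure lies a six-membered ring in which two carbonyl groups flank a nitrogen that carries hydrogen. The opposite ring nitrogen is bonded to a sulfonyl group, which sits on a benzene ring para to the amino nitrogen N5. The ring carbon ortho to N5 carries the alkyne C4-C2, and C2 ends in a methyl group. Au1 holds C4 and C2 side-on. The ligands of Au1 at the start include a dimesityl imidazolidinylidene carbene. C3 is the ring carbon between the two nitrogens of that five-membered ligand ring, and its backbone consists of two methylene groups.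

The step is the attack of an ortho heteroatom on an aryl alkyne bound to gold. By the drawing, C2-N5 forms, and Au1-C2 breaks. Behind the energies and coordinates stands a neural network potential, OrbMol v2. In the end form, N5, C2, C4 and two benzene carbons make up a five-membered ring. N5 keeps both its hydrogens, C2 keeps its methyl group, and Au1 is bonded to C4 and C3. The sulfonyl group and the far ring stay as drawn.

The drawing leaves several matters open. How much of the new bond exists at the top of the path, and how far has Au1 left C2 by then? Does the alkyne stretch before or after that point? Does the C3-Au1-C4 unit become a straight line? How high is the path, and which end lies lower?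

C2-N5 moves from 2.26 Å at the top to 1.53 Å at the finish. Au1-C2 is 2.25 Å at the outset, 2.72 Å at the top and 3.05 Å at the finish. Au1-C4 is 2.24 Å at the outset, 2.08 Å at the top and 2.04 Å at the finish. C4-C2 is 1.23 Å at the outset, 1.26 Å at the top and 1.33 Å at the finish. The angle Au1-C4-C2 passes from 75° through 107° at the top to 128°. The angle C3-Au1-C4 is 179° both at the top and at the finish. Au1-C3 goes from 2.05 Å at the outset to 2.03 Å at the top and to 2.04 Å at the finish.

OrbMol v2 aims to copy ωB97M-V/def2-TZVPD; a small network trained at this level on similar steps corrected its electronic energies. The system is a singly charged cation, taken without a counterion. Barriers are counted from the starting form, as gas-phase electronic energy. The path from the first minimum to the second crosses an activation barrier of 15.1 kcal/mol. One initial conformer stands behind the barrier. The second minimum sits 2.4 kcal/mol below the first. The end form faces a return barrier of 17.5 kcal/mol. Zero-point energy is left out of the electronic energies.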